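What sits at the reacting atoms? Drawn with its labels, the step is `C#[C:9][CH2:8][N:2](C)[C:6](C)=O>>C[N:2]=[CH2:8].C#[C:9][C:6](C)=O`. The reactant is a tertiary amide. N2 carries a methyl group, the carbonyl carbon C6 and the methylene carbon C8. C6 is the acetyl carbon: it bears the carbonyl oxygen and a methyl group. C8 holds two hydrogens and links N2 to C9, the inner carbon of a terminal alkyne. In this step a carbon-carbon bond forms, a carbon-carbon bond breaks, a carbon-nitrogen bond breaks and a carbon-nitrogen single bond becomes a double bond; the steps of its class, steps that start from one molecule, taken from two public data sets and computed anew, all share this pattern of bonds between the same elements. The sorting looks at the changing bonds and at which of them share an atom, at nothing beyond in the molecule; the members hold up to 10 non-hydrogen atoms.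

Which bonds change, and between which atoms? The new bond is C6-C9, between the acetyl carbon and the alkyne carbon. C8-C9 breaks, which takes the alkyne carbon off the methylene carbon. N2-C6 breaks, and this is the amide bond. C8-N2 rises to a double bond.

Which atoms make up the reacting core? At the saddle point C6, N2, C8 and C9 form a ring of four atoms.

What comes out of the step? One molecule gives two, `[CH2:8]=[N:2]C` and `C#[C:9][C:6](C)=O`. In the imine, N2 bears a methyl group and the double bond to C8, now a methylene end. In the alkynyl ketone, C9 bears the triple bond and the acetyl carbon C6.

Both barriers are electronic energies in the gas phase, counted from the minimum at the reactant end of the path, on geometries from B3LYP-D3(BJ)/def2-SVP.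

The barrier of this step: 87.9 kcal/mol at M06-2X/def2-TZVP; 86.6 kcal/mol at ωB97M-V/def2-TZVP; the move, -1.3 kcal/mol. That move has a median of -0.3 kcal/mol in its class (162 steps computed alike) and runs from -1.4 kcal/mol to +1.0 kcal/mol in eight of ten: this step lies inside that span. The class's median move is small, -0.3 kcal/mol, so it is the allowance that counts; for a next step of this class computed alike, add the class's median to its barrier at M06-2X/def2-TZVP and allow 1.3 kcal/mol either way for the barrier at ωB97M-V/def2-TZVP: in the class itself that held for eight of ten or more of the steps. Taken as it is, this step's barrier at M06-2X/def2-TZVP misses the one at ωB97M-V/def2-TZVP by 1.3 kcal/mol; with the median added the sum reads 87.6 kcal/mol and misses by 1.0 kcal/mol: within the allowance. The 162 steps counted include this step.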